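How does this step run, `C[C:5](=[O:9])[SiH2:8]c1ccccc1Cl>>C[C:5][O:9][SiH2:8]c1ccccc1Cl`, and how high is its barrier?

Let us start with what the drawing shows, and take it slowly. On the left, C5 carries a methyl group, a double bond to O9 and a single bond to Si8. Si8 carries two hydrogens and a benzene ring, and that ring has a chlorine on the carbon next to the one bonded to silicon. On the right the same groups are present, but Si8 sits on O9, and C5 is bonded to its methyl group and to O9 alone. So Si8-O9 forms, Si8-C5 breaks, and C5-O9 drops to a single bond. The step drawn here, read from left to right, is a 1,2-shift of silicon from carbon to oxygen in an acylsilane.

Take first what one would expect from these drawings alone. The forecaster pictured silicon bridging C5 and O9 in one continuous migration. The forecaster reasoned that a divalent C5 would make the step uphill and the transition state late. It reasoned that the oxygen lone pair would reach in towards silicon, and that Si8-O9 would change before Si8-C5 would finish breaking. The forecaster thought the chlorine would make silicon more electrophilic and would lower the barrier.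

Before we walk the path, we need two conventions. The level is B3LYP-D3(BJ)/def2-SVP in the gas phase and the energies are given in electronic energy, unless something else is named; a barrier is counted from the minimum at the reactant end of the path. By bond order is meant the Wiberg bond order in the IAO basis, by charge the IAO charge.

For Si8 with its neighbours O9 and C5, at 25% of the stretch of the path in which the bonds change the electronic energy at B3LYP-D3(BJ)/def2-SVP in the gas phase is 34.7 kcal/mol above the minimum at the reactant end of the path, with Si8-O9 at 1.98 Å (bond order 0.27), Si8-C5 at 1.94 Å (0.68).

Where does the transition state lie? The transition state comes at 50% of the stretch of the path in which the bonds change.

And how does that position read in terms of the bonds themselves? The blind forecast that the transition state would be late does not hold: judged by how far the bond changes have come at the transition state, 59% on average (under 40% early, over 60% late), the transition state is central; the per cent of the stretch says where it lies on the way, which is another measure.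

How high is the transition state? The climb comes out as a barrier in electronic energy above the minimum at the reactant end of the path at ωB97M-V/def2-TZVP//B3LYP-D3(BJ)/def2-SVP in the gas phase that comes to 29.5 kcal/mol. Beside it stands a barrier in electronic energy above the minimum at the reactant end of the path at B3LYP-D3(BJ)/def2-SVP in the gas phase that comes to 37.3 kcal/mol. The blind forecast of 30.0 kcal/mol for the barrier in electronic energy above the minimum at the reactant end of the path at B3LYP-D3(BJ)/def2-SVP in the gas phase was 7.3 kcal/mol too low.

Do Si8-O9 and Si8-C5 change together or one after the other? Si8-O9 reaches half of its change at 36% of the stretch of the path in which the bonds change, and Si8-C5 reaches half of its change at 48% of that stretch. The blind forecast that Si8-O9 would change before Si8-C5 along the path has the numbers leaning in its favour: they put Si8-O9 ahead, though not by enough on every measure for a firm call.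

What shape does the path have as a whole? The forecast that the path would run in one stage does not hold: the path runs in two stages through a single transition state, with no minimum between them.

Return now to Si8 and its two neighbours: at 100% of the stretch of the path in which the bonds change the electronic energy at B3LYP-D3(BJ)/def2-SVP in the gas phase is 34.1 kcal/mol above the minimum at the reactant end of the path, with Si8-O9 at 1.74 Å (bond order 0.64), Si8-C5 at 2.45 Å (0.11). For the whole step the calculation gives a reaction energy in electronic energy between the minima at the two ends of the path at B3LYP-D3(BJ)/def2-SVP in the gas phase that comes to 33.5 kcal/mol.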